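Question: for the step `O=[c:6]1[o:9][c:1](-c2cccc(-c3ccc(Br)cc3)c2)[n:7][s:4]1>>O=[C:6]=[O:9].Brc1ccc(-c2cccc([C:1]#[N+:7][S-:4])c2)cc1`, how high is the barrier at each level of theory, and how far does each barrier stand from the value at the level of the geometry?

Two bonds have to break, C1-O9 and S4-C6, and no new bond between separate atoms has to be made. The ring is five-membered, running C1, O9, C6, S4, N7 and back to C1. C6 also carries a doubly bonded oxygen, and C1 carries the biaryl group with the bromine. With C1-O9 and S4-C6 gone, C6 leaves with its two oxygens, and C6-O9 rises to a double bond. C1, N7 and S4 stay as a chain on the biaryl group, in which C1-N7 is drawn as a triple bond, N7 bears a formal positive charge and S4 a formal negative charge. As drawn, from left to right, this step is a loss of carbon dioxide from a 1,3,4-oxathiazol-2-one to a nitrile sulfide.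

The saddle point and the minima on both sides were optimised at B3LYP-D3(BJ)/def2-SVP in gas phase, and every other level is a single point on those structures. How high is the barrier at the geometry's own level? What do the other levels give for the same saddle point? What are the reaction energies, and how far does each barrier stand from the first value?

As a convention, barriers are counted from the reactant at its lowest located minimum; unless something else is named they are given in electronic energy, in the gas phase, at B3LYP-D3(BJ)/def2-SVP. The geometry's own level returns a 34.1 kcal/mol barrier in electronic energy above the reactant at its lowest located minimum at B3LYP-D3(BJ)/def2-SVP in the gas phase. The first single point brings a 34.3 kcal/mol barrier in electronic energy above the reactant at its lowest located minimum at B3LYP/def2-SVP//B3LYP-D3(BJ)/def2-SVP in the gas phase. Another functional yields a 40.3 kcal/mol barrier in electronic energy above the reactant at its lowest located minimum at PBE0-D3(BJ)/def2-SVP//B3LYP-D3(BJ)/def2-SVP in the gas phase. Two basis sets come next for one further functional, with a 41.6 kcal/mol barrier in electronic energy above the reactant at its lowest located minimum at M06-2X/6-31G(d)//B3LYP-D3(BJ)/def2-SVP in the gas phase and a 40.7 kcal/mol barrier in electronic energy above the reactant at its lowest located minimum at M06-2X/def2-TZVP//B3LYP-D3(BJ)/def2-SVP in the gas phase. The last single point brings a 41.8 kcal/mol barrier in electronic energy above the reactant at its lowest located minimum at ωB97M-V/def2-TZVP//B3LYP-D3(BJ)/def2-SVP in the gas phase.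

Now the two sides of the step as separate molecules. The geometry's own level returns a reaction energy of 14.8 kcal/mol in electronic energy between the separate, relaxed molecules of the two sides at B3LYP-D3(BJ)/def2-SVP in the gas phase, and the first single point brings a reaction energy of 9.9 kcal/mol in electronic energy between the separate, relaxed molecules of the two sides at B3LYP/def2-SVP//B3LYP-D3(BJ)/def2-SVP in the gas phase. The next functional yields a reaction energy of 21.8 kcal/mol in electronic energy between the separate, relaxed molecules of the two sides at PBE0-D3(BJ)/def2-SVP//B3LYP-D3(BJ)/def2-SVP in the gas phase. The two basis sets bring a reaction energy of 20.1 kcal/mol in electronic energy between the separate, relaxed molecules of the two sides at M06-2X/6-31G(d)//B3LYP-D3(BJ)/def2-SVP in the gas phase and a reaction energy of 17.4 kcal/mol in electronic energy between the separate, relaxed molecules of the two sides at M06-2X/def2-TZVP//B3LYP-D3(BJ)/def2-SVP in the gas phase. The last single point returns a reaction energy of 22.1 kcal/mol in electronic energy between the separate, relaxed molecules of the two sides at ωB97M-V/def2-TZVP//B3LYP-D3(BJ)/def2-SVP in the gas phase.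

Each barrier can now be set against the geometry's own level. For the first single point, in electronic energy in the gas phase, the change from B3LYP-D3(BJ)/def2-SVP to B3LYP/def2-SVP//B3LYP-D3(BJ)/def2-SVP moves the barrier, counted from the reactant at its lowest located minimum, by 0.1 kcal/mol, which counts as about the same. Turning to the next functional, in electronic energy in the gas phase, the change from B3LYP-D3(BJ)/def2-SVP to PBE0-D3(BJ)/def2-SVP//B3LYP-D3(BJ)/def2-SVP raises the barrier, counted from the reactant at its lowest located minimum, by 6.2 kcal/mol. With the first of the two basis sets, in electronic energy in the gas phase, the change from B3LYP-D3(BJ)/def2-SVP to M06-2X/6-31G(d)//B3LYP-D3(BJ)/def2-SVP raises the barrier, counted from the reactant at its lowest located minimum, by 7.5 kcal/mol. With the second, in electronic energy in the gas phase, the change from B3LYP-D3(BJ)/def2-SVP to M06-2X/def2-TZVP//B3LYP-D3(BJ)/def2-SVP raises the barrier, counted from the reactant at its lowest located minimum, by 6.5 kcal/mol. Finally, in electronic energy in the gas phase, the change from B3LYP-D3(BJ)/def2-SVP to ωB97M-V/def2-TZVP//B3LYP-D3(BJ)/def2-SVP raises the barrier, counted from the reactant at its lowest located minimum, by 7.7 kcal/mol.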